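`C[SiH:6](C)[C:1](c1ccncc1)=[O:8]>>C[SiH:6](C)[O:8][C:1]c1ccncc1`

`C[SiH:6](C)[C:1](c1ccco1)=[O:8]>>C[SiH:6](C)[O:8][C:1]c1ccco1`

The two reactions drawn here belong to one class: read from left to right, each is a 1,2-shift of silicon from carbon to oxygen in an acylsilane.

Both the 4-pyridyl member and the 2-furyl member start from the same core: a silicon atom, Si6, carrying two methyl groups and one hydrogen, bonded straight to the carbonyl carbon C1, whose oxygen is O8. In both reactions the Si6-O8 bond forms, the Si6-C1 bond breaks, and C1-O8 drops to a single bond. The methyl groups and the hydrogen stay on Si6 throughout. The one group a chemist swaps between the two starting materials is the ring on the carbonyl carbon. The 4-pyridyl member carries a six-membered ring with one nitrogen, joined through the ring carbon opposite that nitrogen. The 2-furyl member carries a five-membered ring with one oxygen, joined through a ring carbon next to that oxygen. Either ring sits directly on C1, an atom that loses a bond in the shift, and its own atoms take no part in the bonds that form or break. The product of each member is a carbene with a silyl ether link: Si6 is bonded to O8, O8 to C1, and C1 only to O8 and the ring.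

A barrier means, for both members, the height above the reactant at its lowest located minimum; both kinds of energy rest on the geometries computed at B3LYP-D3(BJ)/def2-SVP, and the harmonic frequencies are computed there too; the level and the medium stay the same throughout: B3LYP-D3(BJ)/def2-SVP, in the gas phase; which barrier is the lower is said only for gaps over 1.0 kcal/mol; to get the zero-point-corrected energy, the harmonic vibrations' zero-point energy is added to the electronic energy.

The 4-pyridyl member's barrier stands at 37.3 kcal/mol and the 2-furyl member's at 36.2 kcal/mol in electronic energy: the two lie 1.1 kcal/mol apart, and the 2-furyl member has the lower barrier.

The 4-pyridyl member comes to a barrier of 36.3 kcal/mol in the zero-point-corrected energy, the 2-furyl member to one of 35.3 kcal/mol; at 1.0 kcal/mol apart the two are too close to call.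

With the change of the kind of energy the 4-pyridyl member's barrier moves by -1.0 kcal/mol and the 2-furyl member's by -0.9 kcal/mol; with its sign, as the 2-furyl member's barrier less the 4-pyridyl member's, the gap reads -1.1 kcal/mol and then -1.0 kcal/mol: a move of 0.1 kcal/mol.

Across 98 counted pairs of 80 reactions in this class, the median size of a barrier's move is 1.0 kcal/mol, that of a gap's move 0.1 kcal/mol; 0.2 kcal/mol or less holds for eight of ten gaps; counted over the 60 pairs whose gap is called in electronic energy: the same order in the zero-point-corrected energy in 59, the other order in none, too close to call in 1; this pair is one of those counted.

For a further pair of this class, the estimate of the gap in the zero-point-corrected energy is the gap in electronic energy, to within 0.2 kcal/mol in eight cases of ten; a barrier by itself moves by 1.0 kcal/mol in the median, at least twice as far as a gap (0.1 kcal/mol); none of these numbers says how accurate the harmonic treatment is.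

For this pair the gap's move is 0.1 kcal/mol: within the 0.2 kcal/mol of eight in ten; and the order that is called in electronic energy cannot be called in the zero-point-corrected energy.

How often such an estimate holds was counted on some computed cases of the class; for further cases it may hold less often.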